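Take the bonds in `C=C[C:2]#[N+:4][O-:3].C/[CH:7]=[N:6]/c1ccccc1>>C=C[C:2]1=[N:4][O:3][C@@H:7](C)[N:6]1c1ccccc1`: C2-N6 forms, O3-C7 forms, and you will find none drawn as broken outright. The step drawn here, read from left to right, is a 1,3-dipolar cycloaddition of a nitrile oxide to an imine. What do you have on the left? The nitrile oxide is the chain C2, N4, O3, with a triple bond between C2 and N4, a formal plus charge on N4 and a formal minus charge on O3. C2 carries a vinyl group. The imine has a double bond between N6 and C7; N6 carries a phenyl ring, and C7 carries a methyl group and a hydrogen. And on the right? You are looking at one neutral molecule with a five-membered ring, its atoms in the order C2, N4, O3, C7, N6. C2-N4 is drawn there as a double bond, and N6-C7 drops to a single bond. N6, with its phenyl ring, is now bonded to both C2 and C7. C7 has become a stereocentre, drawn with one definite configuration.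

Barriers are heights above the separated molecules; the geometries are those optimised in the gas phase, and a solvent model enters by single-point energies on them; every barrier here is an electronic energy at B3LYP-D3(BJ)/def2-SVP. In the gas phase this step's barrier is 3.9 kcal/mol; in a conductor-like polarizable continuum model of acetonitrile it is 6.3 kcal/mol: the change of medium shifts the barrier by +2.4 kcal/mol. Among the steps counted for the class, 73 in all, the same change of medium shifts the barrier by +2.2 kcal/mol in the median, and by +0.6 kcal/mol to +3.2 kcal/mol in eight of ten; this step is one of the counted; it lies within that span. Where a further step of this class comes in, its barrier in the gas phase plus 2.2 kcal/mol stands for the one in the conductor-like model of acetonitrile; the margin on that is 1.6 kcal/mol (so far does the span reach from its median); the margin is on the shift alone, not on how true the continuum model is; more than half of the median shift is margin here (1.6 kcal/mol of 2.2 kcal/mol): the direction carries to a further step, the size much less so. For the step at hand, 3.9 kcal/mol plus 2.2 kcal/mol gives 6.1 kcal/mol; computed in the conductor-like model of acetonitrile, the barrier is 6.3 kcal/mol, and that leaves 0.2 kcal/mol, inside the margin; the barrier in the gas phase, left as it is, lies 2.4 kcal/mol from the value computed in the conductor-like model of acetonitrile.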